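Which bonds have to be made and which lost in `O=[N+]([O-])c1ccc([N:2]=[N+:5]=[N-:8])cc1.CO/[CH:3]=[CH:7]/C>>CO[C@@H:3]1[N:8]=[N:5][N:2](c2ccc([N+](=O)[O-])cc2)[C@H:7]1C`? Two bonds form, N2-C7 and N8-C3. Nothing breaks outright, but C7-C3 drops to a single bond and N2-N5 drops to a single bond. A ring of five atoms closes through N2, N5, N8, C3 and C7. The methoxy group stays on C3, the methyl group stays on C7, and the nitro-bearing benzene ring stays on N2. The step drawn here, read from left to right, is a 1,3-dipolar cycloaddition of an azide to an alkene.

What has to be known about the structures behind any number? The saddle point and the minima on both sides were optimised at B3LYP-D3(BJ)/def2-SVP in the gas phase, and at that saddle point the reacting atoms form a ring of five atoms. Every other level here is a single point on those structures. That leaves open questions. How high is the barrier at the geometry's own level? How much does the figure shift at each other level? What does each level give for the reaction energy? Energies are given in electronic energy at B3LYP-D3(BJ)/def2-SVP in the gas phase and a barrier is counted from the separated molecules, unless something else is named.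

Begin with the basis set alone, the functional kept: in electronic energy in the gas phase, the change from B3LYP-D3(BJ)/def2-SVP to B3LYP-D3(BJ)/def2-TZVP//B3LYP-D3(BJ)/def2-SVP raises the barrier, counted from the separated molecules, by 3.2 kcal/mol. What happens when functional and basis set both differ? For this saddle point, in electronic energy in the gas phase, the change from B3LYP-D3(BJ)/def2-SVP to M06-2X/6-31G(d)//B3LYP-D3(BJ)/def2-SVP raises the barrier, counted from the separated molecules, by 5.0 kcal/mol. The third level carries that same functional with another basis set: in electronic energy in the gas phase, the change from B3LYP-D3(BJ)/def2-SVP to M06-2X/def2-TZVP//B3LYP-D3(BJ)/def2-SVP raises the barrier, counted from the separated molecules, by 10.1 kcal/mol. The last one returns to the basis set of the geometry's own level under a different functional: in electronic energy in the gas phase, the change from B3LYP-D3(BJ)/def2-SVP to ωB97X-D/def2-SVP//B3LYP-D3(BJ)/def2-SVP raises the barrier, counted from the separated molecules, by 5.3 kcal/mol.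

A shift gives a difference, and the height is still open. How high does the saddle point stand at each level? Keeping the structures of the saddle point and of the minima on both sides as B3LYP-D3(BJ)/def2-SVP gave them, the barrier in electronic energy above the separated molecules in the gas phase is 14.4 kcal/mol at B3LYP-D3(BJ)/def2-SVP, 17.6 kcal/mol at B3LYP-D3(BJ)/def2-TZVP, 19.4 kcal/mol at M06-2X/6-31G(d), 24.5 kcal/mol at M06-2X/def2-TZVP and 19.7 kcal/mol at ωB97X-D/def2-SVP.

One question remains: what separates the two sides of the step? The step as drawn comes out with a reaction energy of -28.7 kcal/mol at B3LYP-D3(BJ)/def2-SVP in the gas phase, in electronic energy, between the separate, relaxed molecules of the two sides. Next in the same order stands a reaction energy of -22.8 kcal/mol at B3LYP-D3(BJ)/def2-TZVP//B3LYP-D3(BJ)/def2-SVP in the gas phase, in electronic energy, between the separate, relaxed molecules of the two sides. Then comes a reaction energy of -35.5 kcal/mol at M06-2X/6-31G(d)//B3LYP-D3(BJ)/def2-SVP in the gas phase, in electronic energy, between the separate, relaxed molecules of the two sides. The fourth figure is a reaction energy of -28.5 kcal/mol at M06-2X/def2-TZVP//B3LYP-D3(BJ)/def2-SVP in the gas phase, in electronic energy, between the separate, relaxed molecules of the two sides. The fifth is a reaction energy of -35.3 kcal/mol at ωB97X-D/def2-SVP//B3LYP-D3(BJ)/def2-SVP in the gas phase, in electronic energy, between the separate, relaxed molecules of the two sides.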